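`[CH:4]#[N+:6][O-:2].C/[CH:7]=[N:8]/c1ccccc1>>C[C@@H:7]1[O:2][N:6]=[CH:4][N:8]1c1ccccc1`

`Br[C:4]#[N+:6][O-:2].C/[CH:7]=[N:8]/c1ccccc1>>C[C@@H:7]1[O:2][N:6]=[C:4](Br)[N:8]1c1ccccc1`

Taken from left to right as drawn, the one reaction is a 1,3-dipolar cycloaddition of a nitrile oxide to an imine and so is the other.

Same in both: the imine on the left-hand side, C7 double-bonded to N8, a methyl group on C7, a phenyl ring on N8. Its partner there is a nitrile oxide, C4 triple-bonded to N6 and N6 bonded to O2, with a positive formal charge on N6 and a negative one on O2. Each right-hand side holds one uncharged molecule, a ring of five atoms: C4, N6, O2, C7, N8, closing back to C4. Two bonds form, in both members: C4-N8 and O2-C7. Gone from the left-hand side are the triple bond of C4-N6, drawn double on the right, and the double bond of N8-C7, which drops to a single bond. No pair of bonded atoms comes apart. The one group that changes stands on C4: the hydrogen member carries a hydrogen atom there, the bromo member a bromine atom. On the left-hand side that is the carbon of the nitrile oxide, on the right-hand side the ring carbon between N6 and N8. C4 is itself an atom whose bonds change.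

Two reaction energies within 1.0 kcal/mol of each other are too close to call; otherwise the more negative one is named as the lower; reactants and products keep the structures optimised at B3LYP-D3(BJ)/def2-SVP, at whichever level their energy is computed; one definition serves both members: right-hand side less left-hand side, taken between the separate, relaxed molecules of the two sides; neither the kind of energy nor the medium changes: each number is an electronic reaction energy in the gas phase.

The hydrogen member's reaction energy at B3LYP-D3(BJ)/def2-SVP amounts to -41.1 kcal/mol, the bromo member's to -44.6 kcal/mol, so that the bromo member lies 3.5 kcal/mol lower.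

The reaction energies at B3LYP-D3(BJ)/def2-TZVP are -36.4 kcal/mol (the hydrogen member) and -40.3 kcal/mol (the bromo member), so that the bromo member lies 3.9 kcal/mol lower.

The difference, the bromo member's reaction energy less the hydrogen member's, is itself a reaction energy: that of a formal exchange, the bromo member's reaction run forwards and the hydrogen member's run backwards.

The hydrogen member's reaction energy shifts by +4.7 kcal/mol between B3LYP-D3(BJ)/def2-SVP and B3LYP-D3(BJ)/def2-TZVP; the bromo member's shifts by +4.3 kcal/mol; with its sign, the difference is -3.5 kcal/mol before and -3.9 kcal/mol after the change, 0.4 kcal/mol apart.

From 66 reactions of this class 79 pairs were formed and counted: signs aside, the median is 5.4 kcal/mol for a reaction energy's shift and 0.6 kcal/mol for a difference's change, and 1.3 kcal/mol bounds the change in eight pairs out of ten; a lower member is named at B3LYP-D3(BJ)/def2-SVP in 66 pairs; at B3LYP-D3(BJ)/def2-TZVP that member stays lower in 58, gives way in none, and the call is too close in 8; that count includes this pair.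

On a further pair from this class, the difference at B3LYP-D3(BJ)/def2-SVP serves as the estimate at B3LYP-D3(BJ)/def2-TZVP, to within 1.3 kcal/mol eight times out of ten; of the 66 ranked pairs the ranking survives in 58; the 0.6 kcal/mol of a difference compares with 5.4 kcal/mol for a reaction energy on its own: at least double; what is measured is the change of level, not the error of either level.

Carried over unchanged, this pair's difference would be off by 0.4 kcal/mol, within the 1.3 kcal/mol allowed; at B3LYP-D3(BJ)/def2-SVP as at B3LYP-D3(BJ)/def2-TZVP, the lower reaction energy belongs to the bromo member.

How often such an estimate holds was counted on some computed cases of the class; for further cases it may hold less often.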